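`COc1ccc(-c2ccc(-[c:3]3[n:5][s:1][c:7](=O)[o:8]3)s2)cc1`

A five-membered ring stands at the centre of this case, and its atoms run C3, N5, S1, C7, O8 and back to C3. C3 carries a thienyl group, which in turn bears a methoxyphenyl group. C7 sits between S1 and O8 and carries the carbonyl oxygen outside the ring. The step as drawn is `COc1ccc(-c2ccc(-[c:3]3[n:5][s:1][c:7](=O)[o:8]3)s2)cc1>>COc1ccc(-c2ccc([C:3]#[N+:5][S-:1])s2)cc1.O=[C:7]=[O:8]`. As drawn, from left to right, this step is a loss of carbon dioxide from a 1,3,4-oxathiazol-2-one to a nitrile sulfide. The two bonds that break are C3-O8 and S1-C7, both in the ring. On the right of the arrow, C7 leaves with O8 and the carbonyl oxygen as carbon dioxide, and C3, N5 and S1 remain on the thienyl group as the nitrile sulfide.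

From the structures, the forecaster expected C3-O8 to stretch ahead of S1-C7. The forecaster reasoned that positive character building at C3 would spread into the conjugated thienyl and methoxyphenyl chain. It reasoned that the departing oxygen would tolerate negative character well. S1-C7 was expected to give way once C3-O8 had stretched, and that cleavage would mainly release the carbon dioxide. The forecaster argued from the high-energy dipole and the donor chain to a figure for the barrier. The forecaster judged that the product dipole would be poorly stabilised, and that the transition state would therefore be central. A single smooth stage with no intermediate was expected.

Throughout, bond orders are Wiberg bond orders in the IAO basis. The level is B3LYP-D3(BJ)/def2-SVP in the gas phase and the energies are given in electronic energy, unless something else is named; a barrier is counted from the minimum at the reactant end of the path. The account now follows the path from the reactant end, with attention on the two ring bonds. Along C3-O8 and S1-C7, 26% into the stretch of the path in which the bonds change, the electronic energy at B3LYP-D3(BJ)/def2-SVP in the gas phase stands at 25.9 kcal/mol above the minimum at the reactant end of the path; C3-O8 is 1.78 Å long (bond order 0.61), S1-C7 is 1.99 Å long (0.79).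

Where does the transition state lie? The transition state lies at 48% of the stretch of the path in which the bonds change. The climb to it comes out as a barrier in electronic energy above the minimum at the reactant end of the path at ωB97M-V/def2-TZVP//B3LYP-D3(BJ)/def2-SVP in the gas phase that comes to 41.3 kcal/mol. Beside it stands a barrier in electronic energy above the minimum at the reactant end of the path at B3LYP-D3(BJ)/def2-SVP in the gas phase that comes to 33.4 kcal/mol. The blind forecast of 34.0 kcal/mol for the barrier in electronic energy above the minimum at the reactant end of the path at B3LYP-D3(BJ)/def2-SVP in the gas phase lies 0.6 kcal/mol over the calculated value and counts as a hit. On position, the blind forecast that the transition state would be central does not hold: judged by how far the bond changes have come at the transition state, 61% on average (under 40% early, over 60% late), the transition state is late; the per cent of the stretch says where it lies on the way, which is another measure.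

Do C3-O8 and S1-C7 change together or one after the other? The blind forecast that C3-O8 would change before S1-C7 along the path holds: along the path S1-C7 lags behind C3-O8. Of the two ring bonds, C3-O8 is half changed at 32% of the stretch of the path in which the bonds change, and S1-C7 is half changed at 49% of that stretch. As to the profile, the blind forecast that the path would run in one stage holds: the path runs in one stage.

For C3-O8 and S1-C7 once more, 100% into the stretch of the path in which the bonds change, the electronic energy at B3LYP-D3(BJ)/def2-SVP in the gas phase stands at 18.4 kcal/mol above the minimum at the reactant end of the path; C3-O8 is 2.50 Å long (bond order 0.02), S1-C7 is 2.71 Å long (0.10). At 100% of that stretch the path is not yet at its end: the energy there lies 10.7 kcal/mol above the minimum at the product end of the path. The step carries a reaction energy of 7.7 kcal/mol in electronic energy between the minima at the two ends of the path at B3LYP-D3(BJ)/def2-SVP in the gas phase. B3LYP-D3(BJ)/def2-SVP puts this step's reaction energy too low: on the same geometries ωB97M-V/def2-TZVP gives +17.6 kcal/mol.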